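One bond has to be made in `C[C:4](=[CH2:2])[C:3](c1ccccc1F)=[N+:6]=[N-:5]>>C[C:4]1=[C:3](c2ccccc2F)[N:6]=[N:5][CH2:2]1`, C2-N5, while C2-C4 drops to a single bond and C4-C3 rises to a double bond. As drawn, from left to right, this step is a 1,5-electrocyclisation of a vinyldiazo compound to a 3H-pyrazole. The reactant `[CH2:2]=[C:4](C)[C:3](=[N+:6]=[N-:5])c1ccccc1F` carries its diazo group on C3: N6, formally positive, is double-bonded to C3, and the terminal nitrogen N5 is formally negative. C3 also bears a phenyl ring with a fluorine on the ring carbon next to the point of attachment, and a single bond joins C3 to C4. C4 bears a methyl group and is double-bonded to C2, a methylene end with two hydrogens. The open chain of reacting atoms runs C2, C4, C3, N6, N5, with C2 and N5 at its ends. The new C2-N5 bond closes the five-membered ring of `C[C:4]1=[C:3](c2ccccc2F)[N:6]=[N:5][CH2:2]1`, with no formal charge on N5 or N6. In this ring, C2 bears N5, and C3 bears N6 through a single bond.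

Geometries from B3LYP-D3(BJ)/def2-SVP; on them electronic energies in the gas phase, barriers from the reactant at its lowest located minimum. From B3LYP-D3(BJ)/def2-SVP to B3LYP-D3(BJ)/def2-TZVP this step's barrier goes from 23.4 kcal/mol to 24.0 kcal/mol: by +0.6 kcal/mol. That move has a median of +0.1 kcal/mol in its class (65 steps computed alike) and runs from -0.6 kcal/mol to +0.3 kcal/mol in eight of ten: this step lies over the upper end of that span. In the median the class hardly moves, by +0.1 kcal/mol: what matters is the allowance; for a next step of this class computed alike, add the class's median to its barrier at B3LYP-D3(BJ)/def2-SVP and allow 0.7 kcal/mol either way for the barrier at B3LYP-D3(BJ)/def2-TZVP: in the class itself that held for eight of ten or more of the steps. Left as it stands, this step's 23.4 kcal/mol at B3LYP-D3(BJ)/def2-SVP lies 0.6 kcal/mol from its barrier at B3LYP-D3(BJ)/def2-TZVP; adding the median gives 23.5 kcal/mol and leaves 0.5 kcal/mol: within the allowance; that allowance is the span's longer side from the median: a step can lie beyond the end nearer the median and within the allowance. The 65 steps counted do not include this step.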